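The reactant in `C[C@@H:7]1[C:2](=O)[CH:8]=[C:5]1C1OCCO1>>C/[CH:7]=[C:5](/C1OCCO1)[CH:8]=[C:2]=O` is built on a four-membered ring. C7 carries a methyl group and one hydrogen, and it is bonded to the carbonyl carbon C2. C5 carries a cyclic acetal, joined through the carbon that stands between its two oxygen atoms. C8 carries one hydrogen and is double-bonded to C5, and it links that carbon to C2. Comparing the two sides of the arrow, C2-C7 breaks. C5-C7 rises to a double bond, C8-C5 drops to a single bond and C2-C8 rises to a double bond. On the right, C2 is the central carbon of a ketene and still holds its oxygen.

The step drawn here, read from left to right, is an electrocyclic ring opening of a cyclobutenone to a vinylketene.

The forecaster reasoned that the electrons of the ring's pi bond and of the breaking sigma bond would be redistributed along the carbon chain in one concerted pericyclic event. From the structures one would expect a single transition state and no intermediate, and the path should run in one stage. The transition state was expected to be central, about midway along the path. The forecaster reasoned that the methyl group on C7 would rotate outward (a mistake, since the drawn product has it cis to C8, which means inward rotation) and donate into the breaking bond, which on that mistaken premise should leave the barrier a bit below that of the parent ring. The forecaster judged that the acetal on C5 would have a small effect on the barrier.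

Before any energy is named, note that the level is B3LYP-D3(BJ)/def2-SVP in the gas phase and the energies are given in electronic energy, unless something else is named; a barrier is counted from the minimum at the reactant end of the path. For the bonds, the bond orders are of Wiberg's kind, in the IAO basis and the charges are IAO charges.

The bond to follow is C2-C7, the one drawn as breaking. 49% into the stretch of the path in which the bonds change, the electronic energy at B3LYP-D3(BJ)/def2-SVP in the gas phase stands at 28.2 kcal/mol above the minimum at the reactant end of the path; C2-C7 is 2.09 Å long (bond order 0.44).

Where, then, does the transition state lie? The transition state lies at 51% of the stretch of the path in which the bonds change.

For the height of the saddle point, the calculation offers a barrier of 31.6 kcal/mol in electronic energy above the minimum at the reactant end of the path at ωB97M-V/def2-TZVP//B3LYP-D3(BJ)/def2-SVP in the gas phase. The path's own barrier is a barrier of 28.3 kcal/mol in electronic energy above the minimum at the reactant end of the path at B3LYP-D3(BJ)/def2-SVP in the gas phase. The blind forecast of 28.0 kcal/mol for the barrier in electronic energy above the minimum at the reactant end of the path at B3LYP-D3(BJ)/def2-SVP in the gas phase came out 0.3 kcal/mol too low, which counts as a hit.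

As to the place of the saddle point, the blind forecast that the transition state would be central holds: judged by how far the bond change has come at the transition state, 57% (under 40% early, over 60% late), the transition state is central; the per cent of the stretch says where it lies on the way, which is another measure. The blind forecast that the path would run in one stage holds: along the path the bonds change in one stage.

The descent from the saddle point is read at the same bond, C2-C7. 73% into the stretch of the path in which the bonds change, the electronic energy at B3LYP-D3(BJ)/def2-SVP in the gas phase stands at 23.7 kcal/mol above the minimum at the reactant end of the path; C2-C7 is 2.30 Å long (bond order 0.22).

At 73% of that stretch the path is not yet at its end: the energy there lies 28.9 kcal/mol above the minimum at the product end of the path. The calculation gives a -5.2 kcal/mol reaction energy in electronic energy between the minima at the two ends of the path at B3LYP-D3(BJ)/def2-SVP in the gas phase.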